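The forecaster could see the structures and the bonds that change, and it could see no number of the calculation. The reaction, with labels on the reacting atoms, is `c1cc(C/[C:9](=[O+:7]/[O-:6])[CH2:8]c2ccncc2)ccn1>>c1cc(C/[C:9]([O:7][OH:6])=[CH:8]/c2ccncc2)ccn1`. The step drawn here, read from left to right, is a 1,4-shift of a hydrogen from the syn alkyl group of a carbonyl oxide to its end oxygen. In the reactant, C9 is bonded to O7 and O7 to O6, and O7 bears a formal positive charge while O6 bears a formal negative one. C9 also carries C8 and a second methylene carbon, and each of these two carbons bears a pyridine ring. One bond forms, H8-O6, and one breaks, H8-C8. In the drawn product, C8-C9 rises to a double bond and C9-O7 drops to a single bond.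

The forecaster reasoned that the negatively charged O6 would act as a strong base toward H8. It expected a product much more stable than the reactant and a strongly downhill step. The forecaster thought the pyridine ring on C8 would weaken H8-C8. It also expected the new double bond at C8 to enter conjugation with that ring and to lower the barrier. The remote pyridine nitrogens were thought to withdraw electrons mildly and to help slightly by making H8 more acidic. The forecaster judged the second pyridylmethyl group on C9 to be a spectator. It expected the barrier to lie somewhat below that of a plain alkyl case, and it put a number on that barrier. The forecaster reasoned that the downhill step and the basic oxygen should carry H8 a little past the midpoint, but it had Hammond's postulate backwards, since a downhill step points to an earlier transition state. It expected H8-O6 to be slightly shorter than H8-C8 at the transition state, and it put a number on each. The forecaster judged the heavy-atom framework to be only partly reorganized at that point and concluded that the position would be central.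

Now the calculation. Energies are given in electronic energy at ωB97X-D/def2-TZVP//B3LYP-D3(BJ)/def2-SVP in the gas phase, unless something else is named, and a barrier is counted from the reactant at its lowest located minimum. For the step as a whole, the computed result is a reaction energy of -16.8 kcal/mol in electronic energy between the separate, relaxed molecules of the two sides at ωB97X-D/def2-TZVP//B3LYP-D3(BJ)/def2-SVP in the gas phase. The climb to the transition state comes out as a 20.8 kcal/mol barrier in electronic energy above the reactant at its lowest located minimum at ωB97X-D/def2-TZVP//B3LYP-D3(BJ)/def2-SVP in the gas phase. The blind forecast of 15.5 kcal/mol for the barrier in electronic energy above the reactant at its lowest located minimum at ωB97X-D/def2-TZVP//B3LYP-D3(BJ)/def2-SVP in the gas phase came out 5.3 kcal/mol too low.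

The path has a single stage, and its saddle point has a single imaginary frequency of 1530i cm-1. H8-O6 makes up 57% of the stretching of the two forming and breaking bonds in the imaginary mode, and H8-C8 makes up 43% of the stretching of the two forming and breaking bonds in the imaginary mode.

The geometry comes next, beginning with the bond that breaks. The optimised structure of the reactant has H8-C8 measuring 1.10 Å at the reactant end of the path. Then comes H8-C8 measuring 1.36 Å at the transition state. The forecast of 1.32 Å for H8-C8 came out 0.04 Å too short, which counts as a hit. The new bond to oxygen appears with H8-O6 measuring 1.34 Å. The forecast of 1.28 Å for H8-O6 came out 0.06 Å too short, which counts as a hit. The path ends with H8-O6 measuring 0.97 Å at the product end of the path.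

The charges are IAO charges and the bond orders are of Wiberg's kind, in the IAO basis, at B3LYP-D3(BJ)/def2-SVP. The migrating atom appears as H8 with a charge of 0.19 e at the reactant end of the path and as H8 with a charge of 0.25 e at the transition state. The carbon it leaves appears as C8 with a charge of -0.29 e at the reactant end of the path and as C8 with a charge of -0.35 e at the transition state. The oxygen it approaches appears as O6 with a charge of -0.46 e at the reactant end of the path and as O6 with a charge of -0.38 e at the transition state.

The two bonds to the hydrogen have an H8-O6 bond order of 0.39 and an H8-C8 bond order of 0.47. The two bonds at C9 have a C8-C9 bond order of 1.24 and a C9-O7 bond order of 1.36. H8-O6 stands at 44% of its change in bond order, and H8-C8 stands at 48% of its change in bond order. The two forming and breaking bonds have made 46% of their change in bond order on average. The blind forecast that the transition state would be central holds: this is a central transition state.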